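How high is the barrier of this step, when one saddle point seems to come with so many numbers?

Start with what is drawn: `C=CC[N+:1](=[CH2:6])[O-:3].CC(=O)[C:8](C)=[CH2:7]>>C=CC[N:1]1[CH2:6][CH2:7][C@:8](C)(C(C)=O)[O:3]1`. On the left, C6 is a bare methylene end double-bonded to N1, and N1 also carries an allyl group and O3. In the alkene, C7 is a bare methylene end, while C8 bears a methyl group and an acetyl group. Two bonds form, C6-C7 and O3-C8, while C6-N1 and C7-C8 each drop to a single bond. The product `C=CCN1CC[C@](C)(C(C)=O)O1` holds a five-membered ring.

The step drawn here, read from left to right, is a 1,3-dipolar cycloaddition of a nitrone to an alkene.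

The forecaster expected the new quaternary centre at C8 to cost energy on the way up. It reasoned that the acetyl group would partly offset that cost by lowering the alkene orbital energy. The forecaster reasoned that trading two pi bonds for two sigma bonds should be strongly favorable. It expected the new ring and the lost carbonyl conjugation to give part of that back.

First the convention: the level is ωB97M-V/def2-TZVP//B3LYP-D3(BJ)/def2-SVP in the gas phase, the energies are given in electronic energy and a barrier is counted from the separated molecules, unless something else is named. The calculation finds a 5.6 kcal/mol barrier at ωB97M-V/def2-TZVP//B3LYP-D3(BJ)/def2-SVP in the gas phase, in electronic energy, above the separated molecules. The blind forecast of 15.5 kcal/mol for the barrier in electronic energy above the separated molecules at ωB97M-V/def2-TZVP//B3LYP-D3(BJ)/def2-SVP in the gas phase proved 9.9 kcal/mol too high.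

Now let us go from one kind of energy to the next, all for the same saddle point. Next comes a 7.1 kcal/mol barrier at ωB97M-V/def2-TZVP//B3LYP-D3(BJ)/def2-SVP in the gas phase, in electronic energy with zero-point energy, above the separated molecules. Enthalpy brings a 6.5 kcal/mol barrier at ωB97M-V/def2-TZVP//B3LYP-D3(BJ)/def2-SVP in the gas phase, in enthalpy, above the separated molecules. For free energy we have a 20.2 kcal/mol barrier at ωB97M-V/def2-TZVP//B3LYP-D3(BJ)/def2-SVP in the gas phase, in free energy (harmonic, 1 atm), above the separated molecules.

The treatment of low modes after Grimme gives each vibration an entropy between that of a harmonic oscillator and that of a free rotor, closer to the rotor the softer the vibration, while zero-point energy and enthalpy stay harmonic. That treatment gives a 20.6 kcal/mol barrier at ωB97M-V/def2-TZVP//B3LYP-D3(BJ)/def2-SVP in the gas phase, in free energy (low modes after Grimme, 1 atm), above the separated molecules. The other standard state gives an 18.3 kcal/mol barrier at ωB97M-V/def2-TZVP//B3LYP-D3(BJ)/def2-SVP in the gas phase, in free energy (harmonic, 1 M), above the separated molecules. The last entry in this line is an 18.7 kcal/mol barrier at ωB97M-V/def2-TZVP//B3LYP-D3(BJ)/def2-SVP in the gas phase, in free energy (low modes after Grimme, 1 M), above the separated molecules.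

So far every count has begun at the separated molecules. The complex of the two partners is a second starting point. Here the calculation has a 13.5 kcal/mol barrier at ωB97M-V/def2-TZVP//B3LYP-D3(BJ)/def2-SVP in the gas phase, in electronic energy, above the complex of the two partners. Beside it stands a 14.7 kcal/mol barrier at ωB97M-V/def2-TZVP//B3LYP-D3(BJ)/def2-SVP in the gas phase, in free energy (low modes after Grimme, 1 M), above the complex of the two partners.

Finally, where does the step lead? The step shows a reaction energy of -20.5 kcal/mol at B3LYP-D3(BJ)/def2-SVP in the gas phase, in electronic energy, between the minima at the two ends of the path. The path has a reaction energy of -27.8 kcal/mol at ωB97M-V/def2-TZVP//B3LYP-D3(BJ)/def2-SVP in the gas phase, in electronic energy, between the minima at the two ends of the path. The two sides have a reaction energy of -36.9 kcal/mol at ωB97M-V/def2-TZVP//B3LYP-D3(BJ)/def2-SVP in the gas phase, in electronic energy, between the separate, relaxed molecules of the two sides. The blind forecast of -24.0 kcal/mol for the reaction energy in electronic energy between the separate, relaxed molecules of the two sides at ωB97M-V/def2-TZVP//B3LYP-D3(BJ)/def2-SVP in the gas phase proved 12.9 kcal/mol too high.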